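`CC(=O)O[C:3]1=[CH:8][CH2:5][N:4]=[N:7][C@@H:2]1C>>CC(=O)O/[C:3]([CH:8]=[CH2:5])=[CH:2]\C.[N:4]#[N:7]`

`CC(C)[C:3]1=[CH:8][CH2:5][N:4]=[N:7][C@@H:2]1C>>CC(C)/[C:3]([CH:8]=[CH2:5])=[CH:2]\C.[N:4]#[N:7]`

The two reactions shown share their class: either one, taken from left to right as drawn, is a retro-Diels-Alder loss of dinitrogen from a 3,6-dihydropyridazine to a diene.

The acetoxy member and the isopropyl member share the same core: each has a six-membered ring with a nitrogen-nitrogen double bond on the left-hand side, and each has an open-chain diene and dinitrogen on the right-hand side. Reading the labels, the ring runs C3, C8, C5, N4, N7, C2 and closes back on C3, with double bonds at C8-C3 and N7-N4. On the right-hand side, C5-N4 and C2-N7 break, and the two nitrogens stand as a separate molecule in which N7-N4 rises to a triple bond. The carbons are left as an open chain. In it, C3-C2 rises to a double bond, C5-C8 rises to a double bond, and C8-C3 drops to a single bond.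

The one group that changes sits on C3: an acetoxy group joined through its oxygen in the acetoxy member, an isopropyl group joined through its central carbon in the isopropyl member. On the left-hand side, C3 is itself an atom whose bonds change, next to C2 and C8, with no bond to either nitrogen. On the right-hand side, the group sits on that same carbon, between C2 and C8 in the diene.

Lower means further towards the negative; at 1.0 kcal/mol or less apart, two reaction energies are too close to call; the same structures, those optimised at B3LYP-D3(BJ)/def2-SVP, are used at both levels; both reaction energies are defined alike: the difference between the separate, relaxed molecules of the two sides, with the left-hand side subtracted; neither the kind of energy nor the medium changes: each number is an electronic reaction energy in the gas phase.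

At B3LYP-D3(BJ)/def2-SVP the reaction energy of the acetoxy member is -32.7 kcal/mol and that of the isopropyl member -28.1 kcal/mol; the acetoxy member's reaction energy is the lower of the two, by 4.6 kcal/mol.

The acetoxy member has a reaction energy of -37.0 kcal/mol at ωB97M-V/def2-TZVP, the isopropyl member one of -32.2 kcal/mol; the difference comes to 4.8 kcal/mol, and the lower value belongs to the acetoxy member.

On paper, the isopropyl member's reaction forwards and the acetoxy member's backwards add up to an exchange, whose energy is the isopropyl member's reaction energy less the acetoxy member's.

The step from B3LYP-D3(BJ)/def2-SVP to ωB97M-V/def2-TZVP changes the reaction energy of the acetoxy member by -4.3 kcal/mol and that of the isopropyl member by -4.1 kcal/mol; the difference reads +4.6 kcal/mol at B3LYP-D3(BJ)/def2-SVP and +4.8 kcal/mol at ωB97M-V/def2-TZVP and so changes by 0.2 kcal/mol.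

For this class the count runs over 315 pairs, which draw on 253 reactions: this change of level shifts a reaction energy by 4.5 kcal/mol and the difference within a pair by 0.5 kcal/mol, median sizes; in eight pairs out of ten the difference changes by at most 1.2 kcal/mol; 240 pairs can be ranked at B3LYP-D3(BJ)/def2-SVP, and at ωB97M-V/def2-TZVP the ranking is unchanged in 201, reversed in none and lost, as too close, in 39; this pair is part of that count.

In the case of one more pair from this class, the difference at B3LYP-D3(BJ)/def2-SVP is kept as the estimate at ωB97M-V/def2-TZVP, with 1.2 kcal/mol either way covering eight cases out of ten; the ranking is kept in 201 of 240 ranked pairs; single reaction energies are shifted at least twice as much, 4.5 kcal/mol against 0.5 kcal/mol in the median; the 1.2 kcal/mol reflects how the differences scatter, not how accurate either level is.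

For this pair the rule is off by 0.2 kcal/mol, a miss within the 1.2 kcal/mol that covers eight pairs in ten; the ranking is the same both times: the acetoxy member lies lower at B3LYP-D3(BJ)/def2-SVP and at ωB97M-V/def2-TZVP.

How often such an estimate holds was counted on some computed cases of the class; for further cases it may hold less often.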